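Which bonds change in `C[N:2]([C:8](c1ccncc1)=[O:4])[SiH:6](C)C>>C/[N:2]=[C:8](\c1ccncc1)[O:4][SiH:6](C)C`, and how high is the barrier of this step?

Si6-O4 has to be made and Si6-N2 has to be broken. The step drawn here, read from left to right, is a 1,3-shift of a silyl group from nitrogen to oxygen.

The reactant is a tertiary amide, neutral as drawn, with no formal charge on any atom. Its nitrogen, N2, carries three groups: a methyl group, the silyl group through Si6, and the carbonyl carbon C8. C8 is double-bonded to O4 and also bears a pyridine ring, joined through the ring carbon opposite the ring nitrogen. This six-membered ring has none of the bonds that change. Si6 bears two methyl groups and one hydrogen, and all three stay on silicon through the step. In the reactant, O4 is bonded to C8 alone and Si6 has no bond to it. N2, C8 and O4 make a chain of three atoms, with Si6 attached at the N2 end on the left of the arrow and at the O4 end on the right. Two further bonds change their order along that chain: N2-C8 rises to a double bond, and C8-O4 drops to a single bond.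

The product is a silyl imidate, an isomer of the reactant, and what is new in it is the Si6-O4 bond and the N2-C8 double bond. N2 now bears the methyl group and C8, and O4 links C8 to Si6. As drawn, the methyl group on N2 and the pyridine ring on C8 lie on the same side of the N2-C8 double bond.

Both barriers are electronic energies in the gas phase, counted from the reactant at its lowest located minimum, on geometries from B3LYP-D3(BJ)/def2-SVP. This step's barrier is 14.7 kcal/mol at M06-2X/def2-TZVP and 13.5 kcal/mol at ωB97M-V/def2-TZVP: it moves by -1.2 kcal/mol. That move has a median of -1.3 kcal/mol in its class (77 steps computed alike) and runs from -1.7 kcal/mol to -0.8 kcal/mol in eight of ten: this step lies inside that span. In eight of ten or more of these steps the class's median, added to the barrier at M06-2X/def2-TZVP, gave the barrier at ωB97M-V/def2-TZVP to within 0.5 kcal/mol: on a next step of the class computed alike allow for that much. This step's own sum, 13.4 kcal/mol, misses its barrier at ωB97M-V/def2-TZVP by 0.1 kcal/mol: within the allowance.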